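`[H]/N=[C:1](\N)[N:7](C)[CH2:9][N:5](C)C`

Take the drawn molecule atom by atom, the way you would look over a starting material before planning anything. C1 carries three nitrogens: an imine nitrogen with its hydrogen, an amino nitrogen, and N7. N7 carries a methyl group and the methylene carbon C9. C9 sits between two nitrogens, N7 on one side and N5 on the other, and N5 carries two methyl groups. The atoms C1, N7, C9 and N5 make a chain joined by three bonds. Every species is drawn without a formal charge.

The reaction as drawn is `[H]/N=[C:1](\N)[N:7](C)[CH2:9][N:5](C)C>>C[N:7]=[CH2:9].[H]/N=[C:1](\N)[N:5](C)C`. One molecule goes in and two come out. N7 and C9 stay joined in the imine `[CH2:9]=[N:7]C`, and N5 ends up on C1 in `[H]/N=C(\N)N(C)C`, in the place that N7 held.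

Reading across the arrow, N5-C1 is the new bond. N7-C1 breaks, C9-N5 breaks, and C9-N7 rises to a double bond. The imine nitrogen, the amino nitrogen and the methyl groups are drawn the same on both sides. At the transition state the reacting atoms form a ring of four atoms: N5, C1, N7 and C9.

From these structures alone, one would expect a hard step. The forecaster reasoned that a tight ring of four atoms would be costly. It thought that the groups would help a little. The forecaster argued that C1 would be open to attack and that N5 would be a good nucleophile with its free lone pair. It reasoned that N7 would leave more easily because its lone pair would fold into the new double bond to C9. The forecaster still expected a costly step because no charge separation would be stabilised.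

The sequence should start at N5, the forecaster reasoned. The forecaster expected N5 to attack C1 first. It reasoned that a tetrahedral-like arrangement would build up at C1, and that N7-C1 would stretch and release only once that contact was substantial. It pictured an early bond-forming phase and a later bond-breaking phase, and it concluded that the path would run in two stages. The forecaster expected a late transition state because bond breaking would come in that later phase and the products should lie somewhat uphill.

Now to the calculation, with the terms settled beforehand: energies are given in electronic energy at B3LYP-D3(BJ)/def2-SVP in the gas phase, unless something else is named, and a barrier is counted from the minimum at the reactant end of the path. By bond order is meant the Wiberg bond order in the IAO basis.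

Follow the reaction from the reactant end. Near the middle of the stretch, the things to look at are C1 with its two nitrogens N5 and N7, and C9 with its hold on N5. 49% into the stretch of the path in which the bonds change, the electronic energy at B3LYP-D3(BJ)/def2-SVP in the gas phase stands at 58.8 kcal/mol above the minimum at the reactant end of the path; N5-C1 is 1.63 Å long (bond order 0.71), N7-C1 is 1.92 Å long (0.45), C9-N5 is 1.54 Å long (0.85).

How high does the climb go? The top of it shows a barrier in electronic energy above the minimum at the reactant end of the path at B3LYP-D3(BJ)/def2-SVP in the gas phase that comes to 59.4 kcal/mol. Beside it stands a barrier in electronic energy above the minimum at the reactant end of the path at ωB97M-V/def2-TZVP//B3LYP-D3(BJ)/def2-SVP in the gas phase that comes to 58.3 kcal/mol. On the height of the climb, the blind forecast of 40.0 kcal/mol for the barrier in electronic energy above the minimum at the reactant end of the path at B3LYP-D3(BJ)/def2-SVP in the gas phase lies 19.4 kcal/mol under the calculated value.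

Where on the path is the top? The transition state lies at 57% of the stretch of the path in which the bonds change. The blind forecast that the transition state would be late does not hold: judged by how far the bond changes have come, the transition state is central.

Do the bonds change together or one after the other? Along the path N5-C1 changes before C9-N5, and along the path C9-N5 lags behind N7-C1. For the two bonds at C1, the blind forecast that N5-C1 would change before N7-C1 along the path has the numbers leaning in its favour: near the middle of the stretch they put N5-C1 ahead, though not by enough on every measure for a firm call. The forecast that the path would run in two stages does not hold: the path runs in one stage.

The next place to look at is the far edge of the stretch, where the same three bonds can be read once more. 100% into the stretch of the path in which the bonds change, the electronic energy at B3LYP-D3(BJ)/def2-SVP in the gas phase stands at 28.6 kcal/mol above the minimum at the reactant end of the path; N5-C1 is 1.41 Å long (bond order 1.04), N7-C1 is 2.63 Å long (0.00), C9-N5 is 2.23 Å long (0.11). The point at 100% of that stretch is not the path's end: its energy stands 18.4 kcal/mol above the minimum at the product end of the path. The step shows a 10.2 kcal/mol reaction energy in electronic energy between the minima at the two ends of the path at B3LYP-D3(BJ)/def2-SVP in the gas phase.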